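Two bonds have to be made in the step `C[C:1]1=[N+:5]([O-:9])CCC1.C/[CH:8]=[CH:2]/CO>>C[C@:1]12CCC[N:5]1[O:9][C@@H:2](CO)[C@@H:8]2C`, namely C1-C8 and O9-C2. C1-N5 drops to a single bond, and C8-C2 drops to a single bond. As drawn, from left to right, this step is a 1,3-dipolar cycloaddition of a nitrone to an alkene.

In the nitrone, C1 carries a methyl group and is joined by its double bond to N5, which bears the formal positive charge, while O9 sits on N5 with the formal negative charge. Three methylene groups link C1 to N5. The ring of the nitrone has five members. In the alkene, C8 carries a methyl group and C2 a hydroxymethyl group, and C8-C2 is the double bond of that molecule.

On the right of the arrow, C1 is bonded to its methyl group, a ring methylene, N5 and C8. N5 and O9 carry no formal charge there, and O9 links N5 to C2. C8 and C2 keep their methyl and hydroxymethyl groups. The product as drawn holds two five-membered rings. They share C1-N5. Three stereocentres are drawn in it, at C1, C2 and C8.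

The structures give neither the place of the transition state on the path nor its height, and they give no distances between the reacting atoms. These have to come from the calculation. For the energies that come, unless something else is named, barriers are counted from the complex of the two partners and given in electronic energy, in the gas phase, at B3LYP-D3(BJ)/def2-SVP. The bond orders are of Wiberg's kind, in the IAO basis and the charges are IAO charges.

How far apart do C1 and C8, and O9 and C2, stand on the climb, and at what energy? At 25% of the stretch of the path in which the bonds change, the electronic energy at B3LYP-D3(BJ)/def2-SVP in the gas phase is 16.5 kcal/mol above the complex of the two partners, with C1-C8 at 2.46 Å (bond order 0.14), O9-C2 at 2.34 Å (0.14).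

Where does the transition state lie? The transition state comes at 52% of the stretch of the path in which the bonds change.

How far have C1-C8 and O9-C2 come at that point? Early or late is judged here by the bond orders: on average the two forming bonds have come 43% of their way at the transition state (early under 40%, late over 60%), which makes it central; the place on the way, in per cent of the stretch, is a second measure.

In its shape the computed transition state is exo, the reference group being the methyl group on C8. The path has a single stage.

How high does the transition state lie? The calculation arrives at a barrier of 23.1 kcal/mol in electronic energy above the complex of the two partners at B3LYP-D3(BJ)/def2-SVP in the gas phase, set beside a barrier of 26.0 kcal/mol in electronic energy above the complex of the two partners at ωB97M-V/def2-TZVP//B3LYP-D3(BJ)/def2-SVP in the gas phase.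

What separates the same atoms on the other side of the transition state? At 98% of the stretch of the path in which the bonds change, the electronic energy at B3LYP-D3(BJ)/def2-SVP in the gas phase is 1.8 kcal/mol below the complex of the two partners, with C1-C8 at 1.66 Å (bond order 0.90), O9-C2 at 1.58 Å (0.85).

At 98% of that stretch the path is not yet at its end: the energy there lies 7.3 kcal/mol above the minimum at the product end of the path. The calculation finds a reaction energy that comes to -9.1 kcal/mol in electronic energy between the minima at the two ends of the path at B3LYP-D3(BJ)/def2-SVP in the gas phase. For steps of this kind the more reliable ωB97M-V/def2-TZVP puts the reaction energy about 7 kcal/mol lower than B3LYP-D3(BJ)/def2-SVP does, which would make it about -16 kcal/mol for this step.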